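A: What happens, bond by bond, in `C[C:9](=[CH2:2])[C-:6](C#N)[N+:5](C)=[CH2:8]>>C[C:9]1=[C:6](C#N)[N:5](C)[CH2:8][CH2:2]1`?

B: Start with the bonds. C8-C2 forms, joining the methylene end on N5 to the methylene end on C9. Nothing leaves the molecule, and the other changes lie in the bonds between these atoms: N5-C8 drops to a single bond, C9-C2 drops to a single bond, and C6-C9 rises to a double bond. The step drawn here, read from left to right, is a 1,5-electrocyclisation of a C-vinyl azomethine ylide. The product is a ring of five atoms.

Now look at what sits around the reacting atoms. N5 carries a methyl group and the formal plus charge. C6 carries the cyano group and the formal minus charge, and C9 carries a methyl group. The product shows neither formal charge.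

That leaves several questions open. How close are C8 and C2 at the transition state? How far has each bond changed there? What happens to the charge at the two ends of the new bond? Where does the saddle point lie on the path, how high is it, and where does the step end?

Take the distance. The optimised transition state has a single imaginary frequency of 427i cm-1 and a C8-C2 distance of 2.42 Å at the transition state, set against a C8-C2 distance of 1.54 Å at the product end of the path.

Next, the progress of each bond. The bond orders are of Wiberg's kind, in the IAO basis and the charges are IAO charges, at B3LYP-D3(BJ)/def2-SVP. C8-C2 stands at 34% of its change in bond order at the transition state. That structure has a C8-C2 bond order of 0.41, and the bond drawn single in the reactant has a C6-C9 bond order of 1.38. The two bonds drawn double in the reactant have an N5-C8 bond order of 1.34 and a C9-C2 bond order of 1.45.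

What about the charges at the two ends? One end has -0.26 e on C8 at the reactant end of the path beside -0.21 e on C8 at the transition state. The other has -0.35 e on C2 at the reactant end of the path beside -0.36 e on C2 at the transition state.

As for the place on the path, the saddle point is early, and the path has a single stage.

How high is the barrier, then? Energies are given in free energy (harmonic, 1 atm) at ωB97M-V/def2-TZVP//B3LYP-D3(BJ)/def2-SVP in the gas phase and a barrier is counted from the minimum at the reactant end of the path, unless something else is named. In the calculation, the climb comes out as a 12.0 kcal/mol barrier above the minimum at the reactant end of the path, in free energy (harmonic, 1 atm) at ωB97M-V/def2-TZVP//B3LYP-D3(BJ)/def2-SVP in the gas phase.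

And where does the step end? The ring closure comes with a reaction energy of -39.8 kcal/mol between the minima at the two ends of the path, in free energy (harmonic, 1 atm) at ωB97M-V/def2-TZVP//B3LYP-D3(BJ)/def2-SVP in the gas phase.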